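`COC[C:9](=[CH2:8])/[CH:7]=[CH:1]\[CH3:2]`

Notes to self on this hydrogen shift. Bonds to be made and broken: H2-C8 forms, H2-C2 breaks. That is all that changes among the single bonds to hydrogen; the rest is a reshuffle of the double bonds along the carbon chain. In the reactant `COC[C:9](=[CH2:8])/[CH:7]=[CH:1]\[CH3:2]` the hydrogen H2 sits on the methyl carbon C2, and C8 is the methylene end of the double bond to C9. Reading along the chain: C2, C1, C7, C9, C8. C2-C1 rises to a double bond and C7-C9 rises to a double bond. C1-C7 drops to a single bond and C9-C8 drops to a single bond. The product `COC/[C:9]([CH3:8])=[CH:7]/[CH:1]=[CH2:2]` is again a conjugated diene, now with C8 as a methyl group on C9 and C2 as the new methylene end. The methoxymethyl group stays on C9 throughout and takes no part in the bond changes.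

The whole thing written out: `COC[C:9](=[CH2:8])/[CH:7]=[CH:1]\[CH3:2]>>COC/[C:9]([CH3:8])=[CH:7]/[CH:1]=[CH2:2]`.

Bookkeeping on method, to keep straight later: saddle point and both minima were optimised once, at B3LYP-D3(BJ)/def2-SVP, and every other level below is a single point on those structures. Convention for the energies: unless something else is named, an energy here is an electronic energy at B3LYP-D3(BJ)/def2-SVP in the gas phase, and a barrier is counted from the reactant at its lowest located minimum.

Questions to carry through. How high is the barrier for moving H2 from C2 to C8? What does the reaction energy come to, given a diene on each side? How far does the barrier differ among the levels tried?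

Starting with the geometry's own level, the saddle point stands at a 33.7 kcal/mol barrier in electronic energy above the reactant at its lowest located minimum at B3LYP-D3(BJ)/def2-SVP in the gas phase. For the two sides, the same level has a -3.0 kcal/mol reaction energy in electronic energy between the separate, relaxed molecules of the two sides at B3LYP-D3(BJ)/def2-SVP in the gas phase.

Now the single points, one name after another. With the Minnesota entry the result is a 36.2 kcal/mol barrier in electronic energy above the reactant at its lowest located minimum at M06-2X/6-311+G(d,p)//B3LYP-D3(BJ)/def2-SVP in the gas phase. As a shift: set against B3LYP-D3(BJ)/def2-SVP, M06-2X/6-311+G(d,p)//B3LYP-D3(BJ)/def2-SVP raises the barrier, counted from the reactant at its lowest located minimum, by 2.5 kcal/mol, both in electronic energy in the gas phase. Its value for the two sides is a -3.3 kcal/mol reaction energy in electronic energy between the separate, relaxed molecules of the two sides at M06-2X/6-311+G(d,p)//B3LYP-D3(BJ)/def2-SVP in the gas phase.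

Next pair, same name with two basis sets. The split-valence one yields a 31.6 kcal/mol barrier in electronic energy above the reactant at its lowest located minimum at PBE0-D3(BJ)/def2-SVP//B3LYP-D3(BJ)/def2-SVP in the gas phase. Here set against B3LYP-D3(BJ)/def2-SVP, PBE0-D3(BJ)/def2-SVP//B3LYP-D3(BJ)/def2-SVP lowers the barrier, counted from the reactant at its lowest located minimum, by 2.1 kcal/mol, both in electronic energy in the gas phase. The triple-zeta one yields a 31.8 kcal/mol barrier in electronic energy above the reactant at its lowest located minimum at PBE0-D3(BJ)/def2-TZVP//B3LYP-D3(BJ)/def2-SVP in the gas phase. For that one, set against B3LYP-D3(BJ)/def2-SVP, PBE0-D3(BJ)/def2-TZVP//B3LYP-D3(BJ)/def2-SVP lowers the barrier, counted from the reactant at its lowest located minimum, by 1.8 kcal/mol, both in electronic energy in the gas phase.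

The range-separated pair comes next, as shifts only. For the split-valence basis, set against B3LYP-D3(BJ)/def2-SVP, ωB97X-D/def2-SVP//B3LYP-D3(BJ)/def2-SVP raises the barrier, counted from the reactant at its lowest located minimum, by 1.5 kcal/mol, both in electronic energy in the gas phase. For the triple-zeta basis, set against B3LYP-D3(BJ)/def2-SVP, ωB97X-D/def2-TZVP//B3LYP-D3(BJ)/def2-SVP raises the barrier, counted from the reactant at its lowest located minimum, by 2.3 kcal/mol, both in electronic energy in the gas phase.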